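On the left of `c1cc[c:6]([N+:8]#[C-:5])c(C2CCC2)c1>>c1cc[c:6]([C:5]#[N:8])c(C2CCC2)c1`, the ring carbon C6 carries the nitrogen N8, and N8 is triple-bonded to the end carbon C5, with a formal plus on N8 and a formal minus on C5. The ring carbon next to C6 carries a cyclobutyl group. That group is a four-membered ring hanging from the benzene ring by a single bond. The step drawn here, read from left to right, is a rearrangement of an isocyanide to a nitrile. Comparing the two sides of the drawing, C6-C5 forms and C6-N8 breaks, and the formal charges are gone on the right. The cyclobutyl group is the same on both sides.

That leaves two plain questions for someone who makes such compounds. How high is the pass between these two isomers, and how much energy separates them? And how much do those answers depend on the level used for this one saddle point?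

The saddle point and the minima on both sides were optimised at B3LYP-D3(BJ)/def2-SVP, and each other level below is a single point on those geometries. Barriers are counted from the reactant at its lowest located minimum; unless something else is named they are given in electronic energy, in the gas phase, at B3LYP-D3(BJ)/def2-SVP. For the climb from the isocyanide, the calculation gives a 41.3 kcal/mol barrier in electronic energy above the reactant at its lowest located minimum at B3LYP-D3(BJ)/def2-SVP in the gas phase. The two ends of the step are set apart by a -19.1 kcal/mol reaction energy in electronic energy between the separate, relaxed molecules of the two sides at B3LYP-D3(BJ)/def2-SVP in the gas phase.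

Take ωB97X-D/6-311+G(d,p) next. This single point gives a 37.8 kcal/mol barrier in electronic energy above the reactant at its lowest located minimum at ωB97X-D/6-311+G(d,p)//B3LYP-D3(BJ)/def2-SVP in the gas phase. For the two ends of the step it has a -21.0 kcal/mol reaction energy in electronic energy between the separate, relaxed molecules of the two sides at ωB97X-D/6-311+G(d,p)//B3LYP-D3(BJ)/def2-SVP in the gas phase. Going from B3LYP-D3(BJ)/def2-SVP to ωB97X-D/6-311+G(d,p)//B3LYP-D3(BJ)/def2-SVP, in electronic energy in the gas phase, lowers the barrier, counted from the reactant at its lowest located minimum, by 3.6 kcal/mol.

Now change the basis set and look at ωB97X-D/def2-TZVP. The pass stands at a 38.4 kcal/mol barrier in electronic energy above the reactant at its lowest located minimum at ωB97X-D/def2-TZVP//B3LYP-D3(BJ)/def2-SVP in the gas phase. The isomer pair comes out with a -20.5 kcal/mol reaction energy in electronic energy between the separate, relaxed molecules of the two sides at ωB97X-D/def2-TZVP//B3LYP-D3(BJ)/def2-SVP in the gas phase. Going from B3LYP-D3(BJ)/def2-SVP to ωB97X-D/def2-TZVP//B3LYP-D3(BJ)/def2-SVP, in electronic energy in the gas phase, lowers the barrier, counted from the reactant at its lowest located minimum, by 3.0 kcal/mol.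

The remaining level keeps that basis set and brings in another functional. Here the calculation arrives at a 36.4 kcal/mol barrier in electronic energy above the reactant at its lowest located minimum at ωB97M-V/def2-TZVP//B3LYP-D3(BJ)/def2-SVP in the gas phase. Its figure for the two ends is a -19.8 kcal/mol reaction energy in electronic energy between the separate, relaxed molecules of the two sides at ωB97M-V/def2-TZVP//B3LYP-D3(BJ)/def2-SVP in the gas phase. Going from B3LYP-D3(BJ)/def2-SVP to ωB97M-V/def2-TZVP//B3LYP-D3(BJ)/def2-SVP, in electronic energy in the gas phase, lowers the barrier, counted from the reactant at its lowest located minimum, by 4.9 kcal/mol.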